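How high is the barrier of the step below, and what does its transition state look like?

The forecaster could see the structures, the bonds that change, the level and the medium, and it could see no number of the calculation. The step is `N#CC/[C:5](=[CH:1]\CCC[CH:4]=[CH2:8])[CH:3]=[CH2:2]>>N#CC[C:5]1=[CH:3][CH2:2][CH2:8][C@H:4]2CCC[C@H:1]21`. The step drawn here, read from left to right, is an intramolecular Diels-Alder reaction.

The structures can be read as follows. C3-C2 and C1-C5 are double bonds, joined through the single bond C5-C3. C5 also carries the cyanomethyl group. C1 carries a chain of three methylene groups that ends at C4, and C4-C8 is the terminal double bond. Two bonds form: C1-C4 and C2-C8. C5-C3 rises to a double bond, while C1-C5, C3-C2 and C4-C8 each drop to a single bond. The product has a five-membered ring fused to a six-membered ring.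

The forecaster reasoned that the diene carried only a cyano group insulated by a methylene and the dienophile only alkyl substitution. The forecaster concluded that no strong electronic polarization would help the step. The forecaster expected a barrier near the cost of an unactivated cycloaddition of a simple triene. The forecaster reasoned that the short tether would hold C1 and C4 close together, so that C1-C4 should be the shorter of the two forming bonds. The forecaster expected C2-C8 between the two unsubstituted termini to stay the longer one. The forecaster judged that the saddle point would stand neither early nor late but central along the path.

Now the calculation. Energies are given in electronic energy at PBE0-D3(BJ)/def2-TZVP//B3LYP-D3(BJ)/def2-SVP in the gas phase and a barrier is counted from the minimum at the reactant end of the path, unless something else is named. Across the whole step it finds a -45.7 kcal/mol reaction energy between the minima at the two ends of the path, in electronic energy at PBE0-D3(BJ)/def2-TZVP//B3LYP-D3(BJ)/def2-SVP in the gas phase. The climb from the reactant is a barrier that comes to 18.0 kcal/mol above the minimum at the reactant end of the path, in electronic energy at PBE0-D3(BJ)/def2-TZVP//B3LYP-D3(BJ)/def2-SVP in the gas phase. The blind forecast of 27.0 kcal/mol for the barrier in electronic energy above the minimum at the reactant end of the path at PBE0-D3(BJ)/def2-TZVP//B3LYP-D3(BJ)/def2-SVP in the gas phase lies 9.0 kcal/mol over the calculated value.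

The path runs in one stage. The transition state has a single imaginary frequency of 495i cm-1, and its ring fusion is cis. The optimised structure places C1-C4 at 2.36 Å at the transition state. The forecast of 2.18 Å for C1-C4 is 0.18 Å shorter than the calculated value. For the second forming bond it has C2-C8 at 2.17 Å. The forecast of 2.32 Å for C2-C8 is 0.15 Å longer than the calculated value and counts as a hit. But the forecast that C1-C4 would be the shorter of the two forming bonds does not hold: C2-C8 is the shorter. For scale, the finished bonds stand at C1-C4 at 1.55 Å at the product end of the path and C2-C8 at 1.53 Å.

How far have the bonds come? Bond orders are Wiberg bond orders in the IAO basis and charges are IAO charges, at B3LYP-D3(BJ)/def2-SVP. The saddle point carries a C1-C4 bond order of 0.31 at the transition state and a C2-C8 bond order of 0.41. In the drawn double bonds it has a C1-C5 bond order of 1.48 and a C3-C2 bond order of 1.48, beside a C4-C8 bond order of 1.52. The central bond of the diene stands at a C5-C3 bond order of 1.35. C1-C4 has covered 31% of the way to its product bond order, and C2-C8 has covered 40% of the way to its product bond order. The two forming bonds have made 35% of their change in bond order on average. Concerning the place of the saddle point along the path, the blind forecast that the transition state would be central does not hold: the transition state is early.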